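The forecaster could see the two drawn structures, the list of bonds that change, the method and the medium. It could see no energy, no distance and no bond order.

What do the structures show? The reactant `CC(C)(N)[C:7]12O[CH:2]1[C:6](C)=[N:8]2` is a bicycle. A three-membered ring of C7, the oxygen and C2 shares the C7-C2 bond with a four-membered ring of C7, N8, C6 and C2. C7 carries the carbon with two methyl groups and the amino group, and C6 carries a methyl group. In the product `CC(C)(N)[c:7]1o[cH:2][c:6](C)[n:8]1` the shared bond is gone and a single five-membered ring remains. As drawn, C7-C2 breaks, and no bond is marked as forming.

How did the reasoning toward a transition state go? The forecaster reasoned that the product ring would lie very much below the bicycle in energy. It reasoned that the cost of the step should be set mainly by how much of the shared bond has to be given up before the descent to the product takes over. Because that descent was thought to be so large, the forecaster expected a reactant-like saddle point, and it expected the shared bond there to be stretched only somewhat beyond a normal single bond.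

And toward a barrier? The forecaster thought that the saturated groups on C7 and C6 would change little. It reasoned that the oxygen and the nitrogen could share the electron deficiency and excess developing at C7 and C2, and that this should bring the barrier below that of an all-carbon analogue. From this it guessed a moderate barrier.

Now the calculation, starting with the geometry of the breaking bond. The optimised structures have C7-C2 at 1.46 Å at the reactant end of the path and C7-C2 at 1.80 Å at the transition state. On this distance, the forecast of 1.98 Å for C7-C2 came out 0.18 Å too long.

How far has the bonding changed at that point? A word on definitions: bond orders are Wiberg bond orders in the IAO basis and charges are IAO charges, at B3LYP-D3(BJ)/def2-SVP. The saddle point shows C7-C2 with a bond order of 0.34 at the transition state, and C7-C2 stands at 72% of its change in bond order. Around the ring the calculation finds C6-C2 with a bond order of 1.28, C6-N8 with a bond order of 1.31 and C7-N8 with a bond order of 1.11. The path has a single stage. As for where the saddle point lies along the path, the blind forecast that the transition state would be early does not hold: the transition state is late.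

What about the two ends of the breaking bond? C7 goes from a charge of 0.29 e on C7 at the reactant end of the path to a charge of 0.49 e on C7 at the transition state. C2 goes from a charge of -0.02 e on C2 at the reactant end of the path to a charge of -0.16 e on C2 at the transition state.

How high is the climb, and where does the path end? For the energies one convention applies: unless something else is named, an energy here is an electronic energy at ωB97M-V/def2-TZVP on geometries from B3LYP-D3(BJ)/def2-SVP in the gas phase, and a barrier is counted from the minimum at the reactant end of the path. The product end of the path corresponds to a reaction energy of -63.1 kcal/mol in electronic energy between the minima at the two ends of the path at ωB97M-V/def2-TZVP//B3LYP-D3(BJ)/def2-SVP in the gas phase. With three functionals compared, keeping the structures of the saddle point and of the minima on both sides as B3LYP-D3(BJ)/def2-SVP gave them, the barrier in electronic energy above the minimum at the reactant end of the path in the gas phase is 25.4 kcal/mol at B3LYP-D3(BJ)/def2-SVP, 25.3 kcal/mol at M06-2X/def2-TZVP and 26.6 kcal/mol at ωB97M-V/def2-TZVP. The blind forecast of 20.0 kcal/mol for the barrier in electronic energy above the minimum at the reactant end of the path at ωB97M-V/def2-TZVP//B3LYP-D3(BJ)/def2-SVP in the gas phase came out 6.6 kcal/mol too low.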